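Which bonds have to be made and broken, atom by atom, in `[Cl:7][C:9][Cl:6].FC(F)(F)C[C:3]#[CH:1]>>FC(F)(F)C[C:3]1=[CH:1][C@:9]1([Cl:7])[Cl:6]`? The step drawn here, read from left to right, is an addition of a singlet carbene to an alkyne (a cyclopropene forms). Two bonds form, C9-C1 and C9-C3, and both of them start at the same carbon, C9. And what has to break? Go through the drawn structures and you find no bond that vanishes: every atom of the two molecules is still there in the product. The one change of drawn bond order is at C1-C3, a triple bond in the alkyne and a double bond in the product.

What is C9 in the reactant? You have a carbon with two chlorine atoms on it, Cl6 and Cl7, and nothing else: two bonds, no hydrogen and no formal charge. Now the other molecule. You are looking at a terminal alkyne with a chain of four carbons. C1 is the outer end of the triple bond and bears one hydrogen. C3 is the inner end and bears a methylene group, and that methylene carries the trifluoromethyl group. The trifluoromethyl carbon therefore stands two bonds from C3. Do the methylene and trifluoromethyl groups take part in any of the bond changes? As drawn, they do not.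

What is new in the product? A three-membered carbon ring closes through C1, C3 and C9. C9 now bears four bonds: two in the ring, and one each to Cl6 and Cl7.

Gas phase, electronic energies, barriers from the complex of the two partners; the geometries come from B3LYP-D3(BJ)/def2-SVP. A complex of the two molecules lies 4.8 kcal/mol below them at B3LYP-D3(BJ)/def2-SVP, and the saddle point 0.6 kcal/mol below them: counted from the separated molecules the barrier would be negative, so the barriers here count from the complex. Keep basis-set superposition in mind: with a double-zeta basis, partners that sit close use each other's basis functions, so the complex and the saddle point both come out a few kcal/mol too low relative to the separated molecules. Between B3LYP-D3(BJ)/def2-SVP and B3LYP-D3(BJ)/def2-TZVP this step's barrier moves by +0.6 kcal/mol: from 4.2 kcal/mol to 4.8 kcal/mol. Over 111 steps of the class, computed alike, that change has a median of +0.6 kcal/mol; its middle eight tenths run from 0.0 kcal/mol to +1.1 kcal/mol: this step lies inside that span. Add the class's median to a barrier at B3LYP-D3(BJ)/def2-SVP: in eight of ten or more of these steps the sum lay within 0.6 kcal/mol of the barrier at B3LYP-D3(BJ)/def2-TZVP; on a next step of the class allow for as much. For this step the sum is 4.8 kcal/mol and the barrier at B3LYP-D3(BJ)/def2-TZVP 4.8 kcal/mol: 0.0 kcal/mol apart, within the allowance; with nothing added the two barriers lie 0.6 kcal/mol apart; this step is one of the 111 steps counted.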